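Notes to self on the ring opening of `[OH:8][C@H:7]1[CH2:3][C@H]2N[C@@H]12` to `[CH3:3][C@H]1N[C@H]1[CH:7]=[O:8]`, forecast against calculation. On seeing the structures, the forecaster thought of a fragmentation in which the hydroxyl hydrogen is handed across the very carbon-carbon bond that is cleaving. What anyone can read off the drawing: the reactant has a three-membered ring with nitrogen fused to a four-membered carbon ring, and C7 carries the hydroxyl group. In the product the three-membered ring is still there, now with a methyl group on one carbon and an aldehyde group on the other. The labelled reaction is `N1[C@@H]2[C@H]1[CH2:3][C@@H:7]2[OH:8]>>N1[C@@H]([CH:7]=[O:8])[C@H]1[CH3:3]`. C7-C3 breaks, O8-H8 breaks, C3-H8 forms, and O8-C7 rises to a double bond.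

The forecaster reasoned that a hydrogen transfer through so small a ring of reacting atoms should be geometrically awkward, so that the intrinsic barrier should be high. It expected two things to bring that barrier down. The forecaster argued that opening the fused skeleton would release energy stored in the small rings. The forecaster also thought that the nitrogen lone pair next door could help the electron redistribution at the future carbonyl carbon. For the geometry, it expected the hydrogen to be roughly midway between oxygen and carbon, and somewhat nearer to oxygen, since it judged the bond from oxygen to hydrogen to be strong. As for where the saddle point lies along the path, the forecaster guessed central.

Now the calculation, geometry before energy. At the transition state the reacting atoms form a ring of four atoms: O8, H8, C3 and C7. The hydroxyl bond starts out with O8-H8 measuring 0.97 Å at the reactant end of the path. The optimised saddle point has O8-H8 measuring 1.30 Å at the transition state. On this distance, the forecast of 1.20 Å for O8-H8 came out 0.10 Å too short, which counts as a hit. The new bond to carbon comes next, and the saddle point shows C3-H8 measuring 1.55 Å. The forecast of 1.45 Å for C3-H8 came out 0.10 Å too short, which counts as a hit. The ring bond is the third one to look at, with C7-C3 measuring 1.58 Å at the reactant end of the path and then C7-C3 measuring 1.99 Å at the transition state.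

For later reference on energies: energies are given in electronic energy at ωB97M-V/def2-TZVP//B3LYP-D3(BJ)/def2-SVP in the gas phase, unless something else is named, and a barrier is counted from the minimum at the reactant end of the path. The climb comes out as a 79.4 kcal/mol barrier in electronic energy above the minimum at the reactant end of the path at ωB97M-V/def2-TZVP//B3LYP-D3(BJ)/def2-SVP in the gas phase. Set against that number, the blind forecast of 42.0 kcal/mol for the barrier in electronic energy above the minimum at the reactant end of the path at ωB97M-V/def2-TZVP//B3LYP-D3(BJ)/def2-SVP in the gas phase came out 37.4 kcal/mol too low.

What remains is how far each bond has come at the saddle point. A note on definitions: the charges are IAO charges and the bond orders are of Wiberg's kind, in the IAO basis, at B3LYP-D3(BJ)/def2-SVP. Bond by bond, O8-H8 has made 68% of its change in bond order at the transition state, and C7-C3 has made 54% of its change in bond order. For the new bond, C3-H8 has made 23% of its change in bond order. Over all of them, on average the three forming and breaking bonds stand at 48% of their change in bond order. Regarding the place of the saddle point on the path, the blind forecast that the transition state would be central holds: this is a central transition state.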